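What happens to the four-membered ring in this step, and how high is the barrier?

Good question; let us begin with the drawing and turn to energies once the structures are clear. The step as drawn is `CO[C:7]1=[N:5][C@H:2](c2ccco2)[CH2:3]1>>CO[C:7](/[N:5]=[CH:2]/c1ccco1)=[CH2:3]`. The reactant holds a four-membered ring with one nitrogen and three carbons in it. Read round that ring atom by atom. C7 carries the methoxy group and is joined to N5 by a double bond. N5 carries nothing besides its two ring neighbours. C2 carries the furan ring and one hydrogen. C3 is a methylene group that links C2 back to C7.

Now look at the right-hand side. There the ring is gone: the atoms form an open chain running from C3 through C7 and N5 to C2, with the methoxy group still on C7 and the furan ring still on C2. No hydrogen moves in this step: C3 keeps its two and C2 keeps its one. So C3-C2 breaks. C3-C7 rises to a double bond. N5-C2 rises to a double bond. C7-N5 drops to a single bond. All four of these bonds lie in the ring of the reactant.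

As drawn, from left to right, this step is a four-electron ring opening of a 1-azetine.

For the numbers to come, barriers are counted from the minimum at the reactant end of the path; unless something else is named they are given in electronic energy, in the gas phase, at B3LYP-D3(BJ)/def2-SVP, and bond orders are Wiberg bond orders in the IAO basis.

Follow the path now from the reactant end: how long is C3-C2 on the climb, and what energy goes with it? 5% into the stretch of the path in which the bonds change, the electronic energy at B3LYP-D3(BJ)/def2-SVP in the gas phase stands at 11.9 kcal/mol above the minimum at the reactant end of the path; C3-C2 is 1.76 Å long (bond order 0.89).

In how many stages does the path run? The path runs in one stage.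

Where does the transition state lie? The transition state lies at 41% of the stretch of the path in which the bonds change. Judged by how far the bond changes have come, the transition state is central.

And at what point is the breaking bond halfway through its change? C3-C2 is half changed at 42% of the stretch of the path in which the bonds change.

Stay with C3-C2 and look at it at the transition state. 41% into the stretch of the path in which the bonds change, the electronic energy at B3LYP-D3(BJ)/def2-SVP in the gas phase stands at 27.4 kcal/mol above the minimum at the reactant end of the path; C3-C2 is 2.15 Å long (bond order 0.53).

At 41% of that stretch the path is not yet at its end: the energy there lies 29.8 kcal/mol above the minimum at the product end of the path. The step as a whole has a reaction energy of -2.4 kcal/mol in electronic energy between the minima at the two ends of the path at B3LYP-D3(BJ)/def2-SVP in the gas phase.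

How high, then, is the barrier your question asked about? The step carries a barrier of 27.4 kcal/mol in electronic energy above the minimum at the reactant end of the path at B3LYP-D3(BJ)/def2-SVP in the gas phase, and beside it stands a barrier of 33.5 kcal/mol in electronic energy above the minimum at the reactant end of the path at ωB97M-V/def2-TZVP//B3LYP-D3(BJ)/def2-SVP in the gas phase. B3LYP-D3(BJ)/def2-SVP puts this step's reaction energy too low: on the same geometries ωB97M-V/def2-TZVP gives +5.3 kcal/mol. In electronic energy the path therefore ends above its start, not below. A path's ends need not be the lowest conformers: between the lowest located minima of the two sides, ωB97M-V/def2-TZVP gives an electronic reaction energy of +1.6 kcal/mol.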